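`CC[C:2](=[O:4])[C@@:1]([O-:5])([OH:3])[CH2:8]C#N`

Notes to self, so I stop quoting one number as "the barrier" for this anion.

C1 holds the charged oxygen O5, the hydroxyl oxygen O3, the methylene C8 with its cyano group, and C2. Its neighbour C2 is a ketone carbon, double-bonded to O4 and carrying an ethyl group.

The step as drawn: `CC[C:2](=[O:4])[C@@:1]([O-:5])([OH:3])[CH2:8]C#N>>CC[C@@:2]([O-:4])([C:1](=[O:5])[OH:3])[CH2:8]C#N`.

The step drawn here, read from left to right, is a 1,2-shift of a carbon group in the hydroxide adduct of an aliphatic 1,2-diketone, the migration step of the benzilic acid rearrangement.

C8 travels from C1 to C2: C8-C2 forms and C1-C8 breaks. Reading the two ends of the drawing, O5-C1 rises to a double bond and C2-O4 drops to a single bond. The formal charge then sits on O4, and C1 is the carbon of a carboxylic acid.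

What is open? How high is the saddle point for this shift? How far does that height move from one kind of energy to the next? And from which minimum is it counted?

What follows is electronic energy at ωB97M-V/def2-TZVP on geometries from B3LYP-D3(BJ)/ma-def2-SVP (with p functions on hydrogen) in a conductor-like polarizable continuum model of water wherever nothing else is named, with each barrier counted from the reactant at its lowest located minimum; the geometries were optimised in that medium too.

The migration of C8 has a barrier above the reactant at its lowest located minimum, in electronic energy at ωB97M-V/def2-TZVP//B3LYP-D3(BJ)/ma-def2-SVP (with p functions on hydrogen) in a conductor-like polarizable continuum model of water that comes to 16.3 kcal/mol.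

Zero-point energy is the next term, and going from electronic energy to electronic energy with zero-point energy at B3LYP-D3(BJ)/ma-def2-SVP (with p functions on hydrogen) in a conductor-like polarizable continuum model of water lowers the barrier, counted from the reactant at its lowest located minimum, by 1.1 kcal/mol. The step then has a barrier above the reactant at its lowest located minimum, in electronic energy with zero-point energy at ωB97M-V/def2-TZVP//B3LYP-D3(BJ)/ma-def2-SVP (with p functions on hydrogen) in a conductor-like polarizable continuum model of water that comes to 15.2 kcal/mol.

Enthalpy is next on the way: going from electronic energy to enthalpy at B3LYP-D3(BJ)/ma-def2-SVP (with p functions on hydrogen) in a conductor-like polarizable continuum model of water lowers the barrier, counted from the reactant at its lowest located minimum, by 1.2 kcal/mol. For this kind of energy the step has a barrier above the reactant at its lowest located minimum, in enthalpy at ωB97M-V/def2-TZVP//B3LYP-D3(BJ)/ma-def2-SVP (with p functions on hydrogen) in a conductor-like polarizable continuum model of water that comes to 15.1 kcal/mol.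

Then free energy: going from electronic energy to free energy (harmonic, 1 atm) at B3LYP-D3(BJ)/ma-def2-SVP (with p functions on hydrogen) in a conductor-like polarizable continuum model of water moves the barrier, counted from the reactant at its lowest located minimum, by 1.0 kcal/mol, which counts as about the same. The saddle point here has a barrier above the reactant at its lowest located minimum, in free energy (harmonic, 1 atm) at ωB97M-V/def2-TZVP//B3LYP-D3(BJ)/ma-def2-SVP (with p functions on hydrogen) in a conductor-like polarizable continuum model of water that comes to 15.3 kcal/mol.

The low-mode treatment after Grimme gives each vibration an entropy between that of a harmonic oscillator and that of a free rotor, closer to the rotor the softer the vibration, while zero-point energy and enthalpy stay harmonic. With that treatment the step has a barrier above the reactant at its lowest located minimum, in free energy (low modes after Grimme, 1 atm) at ωB97M-V/def2-TZVP//B3LYP-D3(BJ)/ma-def2-SVP (with p functions on hydrogen) in a conductor-like polarizable continuum model of water that comes to 15.3 kcal/mol.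

Now the standard state. Going from electronic energy to free energy (harmonic, 1 M) at B3LYP-D3(BJ)/ma-def2-SVP (with p functions on hydrogen) in a conductor-like polarizable continuum model of water moves the barrier, counted from the reactant at its lowest located minimum, by 1.0 kcal/mol, which counts as about the same. The harmonic treatment then gives a barrier above the reactant at its lowest located minimum, in free energy (harmonic, 1 M) at ωB97M-V/def2-TZVP//B3LYP-D3(BJ)/ma-def2-SVP (with p functions on hydrogen) in a conductor-like polarizable continuum model of water that comes to 15.3 kcal/mol. The low-mode treatment gives a barrier above the reactant at its lowest located minimum, in free energy (low modes after Grimme, 1 M) at ωB97M-V/def2-TZVP//B3LYP-D3(BJ)/ma-def2-SVP (with p functions on hydrogen) in a conductor-like polarizable continuum model of water that comes to 15.3 kcal/mol.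

Next, the starting point of the count. Every barrier so far starts from the reactant at its lowest located minimum. The minimum at the reactant end of the path is a starting point of its own. Counting from there, the step has a barrier above the minimum at the reactant end of the path, in electronic energy at ωB97M-V/def2-TZVP//B3LYP-D3(BJ)/ma-def2-SVP (with p functions on hydrogen) in a conductor-like polarizable continuum model of water that comes to 12.8 kcal/mol.

Where does the step lead? The path ends with a reaction energy of -5.6 kcal/mol between the minima at the two ends of the path, in electronic energy at B3LYP-D3(BJ)/ma-def2-SVP (with p functions on hydrogen) in a conductor-like polarizable continuum model of water. The step has a reaction energy of -6.0 kcal/mol between the minima at the two ends of the path, in electronic energy at ωB97M-V/def2-TZVP//B3LYP-D3(BJ)/ma-def2-SVP (with p functions on hydrogen) in a conductor-like polarizable continuum model of water.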